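Here is the step as drawn: `C[Si](C)(C)[CH:6]=[N+:5]=[N-:4].C1COC([C:9]#[CH:8])O1>>C[Si](C)(C)[C@H:6]1[N:5]=[N:4][CH:8]=[C:9]1C1OCCO1`. I read the groups off it. A trimethylsilyl group sits on C6, and C6 also carries one hydrogen. N5 stands next to C6, and N4 is the end of the chain. A cyclic acetal sits on C9. C8 is the alkyne end, and it carries one hydrogen. So one alkyne carbon bears a substituent and the other bears only hydrogen. The step drawn here, read from left to right, is a 1,3-dipolar cycloaddition of a diazo compound to an alkyne. Partner A is `C[Si](C)(C)[CH:6]=[N+:5]=[N-:4]`, which bears N4, N5 and C6, and partner B is `[CH:8]#[C:9]C1OCCO1`, which bears C8 and C9.

Now the bonds. C6-C9 forms. N4-C8 forms. C6-N5 drops to a single bond. C9-C8 drops to a double bond. The product holds a new ring of five atoms. That settles the drawing, and I move on to what it leaves open. Does the path stop at an intermediate? How long are the new bonds at the saddle point? How far has each come? Which partner gives electrons? How high is the barrier, and where does the step end?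

I take the path itself. The path has a single stage. At the saddle point the reacting atoms form a ring of five atoms. This structure carries a single imaginary frequency of 454i cm-1, and I read off lengths of 2.24 Å for C6-C9 and 2.26 Å for N4-C8 at the transition state.

Lengths alone leave the progress open, so I turn to bonding. The bond orders are of Wiberg's kind, in the IAO basis and the charges are IAO charges, at B3LYP-D3(BJ)/def2-SVP. The bond order of C6-C9 at the transition state, 0.32, and that of N4-C8, 0.29, are about the same. I note the three bonds that were there from the start: the saddle point has C6-N5 with a bond order of 1.33 at the transition state, C9-C8 with a bond order of 2.53 and N5-N4 with a bond order of 2.27. Now the progress. C6-C9 has made 29% of its change in bond order, and N4-C8 has made 24% of its change in bond order. I place the structure on the path: on average the two forming bonds stand at 26% of their change in bond order, and the saddle point is early.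

Which way does charge move? Partner A has given up 0.12 e of charge at the transition state, and partner B has taken up 0.12 e of charge at the transition state.

I am ready for the energies. What follows is electronic energy at ωB97M-V/def2-TZVP on geometries from B3LYP-D3(BJ)/def2-SVP in the gas phase, with each barrier counted from the complex of the two partners, wherever nothing else is named. The calculation gives a 19.9 kcal/mol barrier at ωB97M-V/def2-TZVP//B3LYP-D3(BJ)/def2-SVP in the gas phase, in electronic energy, above the complex of the two partners. What happens with a continuum around the molecules? Going from the gas phase to the SMD (solvation model based on density) continuum model of acetonitrile at B3LYP-D3(BJ)/def2-SVP, in electronic energy, moves the barrier, counted from the complex of the two partners, by 0.1 kcal/mol: the two values count as about the same. I finish at the product end of the path, with a -54.9 kcal/mol reaction energy at ωB97M-V/def2-TZVP//B3LYP-D3(BJ)/def2-SVP in the gas phase, in electronic energy, between the minima at the two ends of the path.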